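A: The bonds to make and break stand in `C=[CH:8][C:6](N)=[C:9]=O>>C=[C:8]=[C:6](N)[CH:9]=O`: C9-H8 forms and C8-H8 breaks.

B: And the carbon chain?

A: C6-C8 rises to a double bond, and C6-C9 drops to a single bond. The amino group stays on C6, and the oxygen stays on C9. H8 passes between two carbons that are both bonded to C6.

B: What shape does that give the reacting atoms?

A: At the saddle point they form a ring of four atoms. The calculation located that saddle point and the minima on both sides at B3LYP-D3(BJ)/def2-SVP in the gas phase; every other level here is a single point on those geometries.

B: Then the open questions are plain. How high is the barrier for this shift? What is the energy between the two ends of the path? How far does each number differ from level to level?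

A: For what comes next, the level is B3LYP-D3(BJ)/def2-SVP in the gas phase and the energies are given in electronic energy, unless something else is named; a barrier is counted from the minimum at the reactant end of the path. The geometry's own level gives a barrier in electronic energy above the minimum at the reactant end of the path at B3LYP-D3(BJ)/def2-SVP in the gas phase that comes to 54.8 kcal/mol.

B: And the other two levels?

A: Next comes a barrier in electronic energy above the minimum at the reactant end of the path at B3LYP/def2-SVP//B3LYP-D3(BJ)/def2-SVP in the gas phase that comes to 54.4 kcal/mol. Then comes a barrier in electronic energy above the minimum at the reactant end of the path at ωB97M-V/def2-TZVP//B3LYP-D3(BJ)/def2-SVP in the gas phase that comes to 60.5 kcal/mol.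

B: Now the reaction energies, in the same order.

A: The geometry's own level has a 4.3 kcal/mol reaction energy in electronic energy between the minima at the two ends of the path at B3LYP-D3(BJ)/def2-SVP in the gas phase. Next stands a 3.8 kcal/mol reaction energy in electronic energy between the minima at the two ends of the path at B3LYP/def2-SVP//B3LYP-D3(BJ)/def2-SVP in the gas phase. Then stands a 5.1 kcal/mol reaction energy in electronic energy between the minima at the two ends of the path at ωB97M-V/def2-TZVP//B3LYP-D3(BJ)/def2-SVP in the gas phase.

B: Now the shifts against the geometry's own level. What does the dispersion term do to the barrier?

A: At B3LYP-D3(BJ)/def2-SVP, in electronic energy, the D3(BJ) dispersion term moves the barrier, counted from the minimum at the reactant end of the path, by 0.4 kcal/mol, which counts as about the same.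

B: And the step to the remaining level?

A: Going from B3LYP-D3(BJ)/def2-SVP to ωB97M-V/def2-TZVP//B3LYP-D3(BJ)/def2-SVP, in electronic energy in the gas phase, raises the barrier, counted from the minimum at the reactant end of the path, by 5.7 kcal/mol.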